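What can the drawing settle before any energy is named? `C=C/C=C/[c:4]1o[cH:2][cH:8][cH:3]1.NC(=O)[CH:6]=[CH2:1]>>C=C/C=C/[C@@:4]12O[C@@H:2]([CH:8]=[CH:3]1)[C@H:6](C(N)=O)[CH2:1]2`. On the left, C4 and C2 are the two ring carbons next to the oxygen of a five-membered ring. C4 carries a four-carbon chain with two double bonds, C2 carries a hydrogen, and C3 and C8 complete the ring, with C3 joined to C4 and C8 joined to C2. In the other molecule, C6 bears the carbamoyl group and C1 is the methylene end.

What has to change? C4-C1 forms and C2-C6 forms, and on the right the ring oxygen bridges C4 and C2. C4-C3 and C8-C2 each drop to a single bond, C1-C6 drops to a single bond, and C3-C8 rises to a double bond. The step drawn here, read from left to right, is a Diels-Alder reaction.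

A drawing carries no energy, so the sceptic's next demand is where the structures come from. The saddle point and the minima on both sides were optimised at B3LYP-D3(BJ)/def2-SVP in gas phase, and every other level here is a single point on those geometries. At that saddle point the reacting atoms form a ring of six atoms, and its shape is exo, with the amide carbonyl group s-cis to the C1-C6 double bond. How high is the barrier at the geometry's own level, and what is the reaction energy? How far do both numbers depend on the level chosen?

Energies are given in electronic energy at B3LYP-D3(BJ)/def2-SVP in the gas phase and a barrier is counted from the separated molecules, unless something else is named. The starting figure is a barrier of 20.1 kcal/mol in electronic energy above the separated molecules at B3LYP-D3(BJ)/def2-SVP in the gas phase. For the whole step, the calculation has a reaction energy of -6.1 kcal/mol in electronic energy between the separate, relaxed molecules of the two sides at B3LYP-D3(BJ)/def2-SVP in the gas phase.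

What is the barrier with the dispersion term taken out? The answer is a barrier of 29.0 kcal/mol in electronic energy above the separated molecules at B3LYP/def2-SVP//B3LYP-D3(BJ)/def2-SVP in the gas phase. The whole step there comes to a reaction energy of 3.0 kcal/mol in electronic energy between the separate, relaxed molecules of the two sides at B3LYP/def2-SVP//B3LYP-D3(BJ)/def2-SVP in the gas phase. At B3LYP-D3(BJ)/def2-SVP, in electronic energy, the D3(BJ) dispersion term lowers the barrier, counted from the separated molecules, by 8.9 kcal/mol.

The next question concerns the basis set, with the dispersion term kept. That change brings a barrier of 24.0 kcal/mol in electronic energy above the separated molecules at B3LYP-D3(BJ)/def2-TZVP//B3LYP-D3(BJ)/def2-SVP in the gas phase. Beside it stands a reaction energy of -1.0 kcal/mol in electronic energy between the separate, relaxed molecules of the two sides at B3LYP-D3(BJ)/def2-TZVP//B3LYP-D3(BJ)/def2-SVP in the gas phase. In electronic energy in the gas phase, the change from B3LYP-D3(BJ)/def2-SVP to B3LYP-D3(BJ)/def2-TZVP//B3LYP-D3(BJ)/def2-SVP raises the barrier, counted from the separated molecules, by 3.9 kcal/mol.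

One question remains: what does a level with another functional and another basis set give for this saddle point? The computed figure is a barrier of 19.7 kcal/mol in electronic energy above the separated molecules at M06-2X/6-311+G(d,p)//B3LYP-D3(BJ)/def2-SVP in the gas phase. For the whole step, that level has a reaction energy of -10.8 kcal/mol in electronic energy between the separate, relaxed molecules of the two sides at M06-2X/6-311+G(d,p)//B3LYP-D3(BJ)/def2-SVP in the gas phase. In electronic energy in the gas phase, the change from B3LYP-D3(BJ)/def2-SVP to M06-2X/6-311+G(d,p)//B3LYP-D3(BJ)/def2-SVP moves the barrier, counted from the separated molecules, by 0.4 kcal/mol: the two values count as about the same.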